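The ring of atoms in which the bonds change at the saddle point has six members, and the reaction as drawn shows which they are: `Cl[C:8]1=[CH:7]C[CH:3]=[CH:6]1.C[Si](C)(C)C[CH:1]=[O:2]>>C[Si](C)(C)C[C@@H:1]1[C@H:3]2C[C@H:7]([C:8](Cl)=[CH:6]2)[O:2]1`. Walk round it from the aldehyde carbon: C1, O2, C7, C8, C6, C3, and back to C1.

As drawn, from left to right, this step is a hetero-Diels-Alder reaction of a diene with a heterodienophile.

On the left stands a five-membered carbon ring with a chlorine on C8. Its two double bonds, C8-C7 and C3-C6, are joined through C6-C8 on one side and through a methylene carbon on the other. Beside it stands an aldehyde whose C1 carries a trimethylsilylmethyl group. Two bonds form, C3-C1 and C7-O2. C1-O2 drops to a single bond, C8-C7 and C3-C6 each drop to a single bond, and C6-C8 rises to a double bond. In the product the methylene carbon bridges C3 and C7, the chlorine sits on C8, and the silicon-bearing group sits on C1.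

The saddle point and the minima on both sides were optimised at B3LYP-D3(BJ)/def2-SVP, and every other level here is a single point on those structures. How high is the barrier where the structures were found? What do the two single points give for this one saddle point? How far apart do those numbers lie?

The ground rule for the numbers: unless something else is named, barriers are counted from the separated molecules and given in electronic energy, in the gas phase, at B3LYP-D3(BJ)/def2-SVP. The calculation gives a barrier of 20.1 kcal/mol above the separated molecules, in electronic energy at B3LYP-D3(BJ)/def2-SVP in the gas phase. The first single point brings a barrier of 17.3 kcal/mol above the separated molecules, in electronic energy at PBE0-D3(BJ)/def2-SVP//B3LYP-D3(BJ)/def2-SVP in the gas phase. The second single point brings a barrier of 21.0 kcal/mol above the separated molecules, in electronic energy at PBE0-D3(BJ)/def2-TZVP//B3LYP-D3(BJ)/def2-SVP in the gas phase.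

Now the two ends of the step: the separate diene and aldehyde on one side, the bridged product on the other. What is the balance between them? For the structures as optimised, the calculation has a reaction energy that comes to -8.5 kcal/mol between the separate, relaxed molecules of the two sides, in electronic energy at B3LYP-D3(BJ)/def2-SVP in the gas phase. The first single point has a reaction energy that comes to -16.4 kcal/mol between the separate, relaxed molecules of the two sides, in electronic energy at PBE0-D3(BJ)/def2-SVP//B3LYP-D3(BJ)/def2-SVP in the gas phase. The second single point has a reaction energy that comes to -10.3 kcal/mol between the separate, relaxed molecules of the two sides, in electronic energy at PBE0-D3(BJ)/def2-TZVP//B3LYP-D3(BJ)/def2-SVP in the gas phase.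

Back to the saddle point, and to the distance of each single point from the number of the optimised structures. For the first single point, with B3LYP-D3(BJ)/def2-SVP as the reference, PBE0-D3(BJ)/def2-SVP//B3LYP-D3(BJ)/def2-SVP gives a barrier, counted from the separated molecules, that is 2.8 kcal/mol lower, in electronic energy in the gas phase. For the second, with B3LYP-D3(BJ)/def2-SVP as the reference, PBE0-D3(BJ)/def2-TZVP//B3LYP-D3(BJ)/def2-SVP moves the barrier, counted from the separated molecules, by no more than 0.9 kcal/mol, in electronic energy in the gas phase: the two values count as about the same.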